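The question is which bonds change in this step, between which labelled atoms, and how high its barrier stands. The reactant `O=[C:1]1[CH2:2][C:4](c2ccc(F)cc2)=[C:8](C(F)(F)F)[CH2:5][O:6]1` carries a para-fluorophenyl group on C4, a trifluoromethyl group on C8 and a carbonyl oxygen on C1, and the products are `O=[C:1]=[O:6]` and the diene `Fc1ccc([C:4](=[CH2:2])[C:8](C(F)(F)F)=[CH2:5])cc1`. As drawn, from left to right, this step is a retro-hetero-Diels-Alder loss of carbon dioxide from a 3,6-dihydro-2-pyranone to a diene. The ring of the reactant has six atoms, in the sequence C1, C2, C4, C8, C5, O6. C1 is the carbonyl carbon of a cyclic ester, bonded to the ring oxygen O6 and to C2. C2 and C5 are methylene carbons, each with two hydrogens: C2 links C1 to C4, and C5 links C8 to O6. C4 and C8 share the ring double bond and bear no hydrogen. Two bonds break, C2-C1 and C5-O6. C1 leaves the carbon chain with O6 and its carbonyl oxygen, and these three atoms make up the carbon dioxide. O6-C1 rises to a double bond. In the four-carbon fragment, C2-C4 rises to a double bond and C8-C5 rises to a double bond, while C4-C8 drops to a single bond. C2 and C5 become the methylene ends of the diene, and C4 and C8 its inner carbons. As its zero a barrier has the reactant at its lowest located minimum; the barriers told here are electronic energies, all at B3LYP-D3(BJ)/def2-SVP; no structure was relaxed in a solvent model: each such model acts on the gas-phase geometries as they are. This step's barrier stands at 37.7 kcal/mol in the gas phase and at 36.7 kcal/mol in a conductor-like polarizable continuum model of acetonitrile: a change of -1.0 kcal/mol. Looking at all 493 counted steps of this class, a median shift of -2.4 kcal/mol is found, and a span of -4.2 kcal/mol to -0.8 kcal/mol for eight of ten; this step belongs to those counted and lies within that span. Turning to a further step of this class, take 2.4 kcal/mol off the value in the gas phase, and the result estimates that step's barrier in the conductor-like model of acetonitrile, in most cases within 1.8 kcal/mol, the farthest that the span runs from its median; the margin takes up the spread of the shift: how near a continuum model comes to a real solvent is another matter; more than half of the median shift is margin here (1.8 kcal/mol of 2.4 kcal/mol): the direction carries to a further step, the size much less so. Worked through for this step, 37.7 kcal/mol less 2.4 kcal/mol equals 35.3 kcal/mol, while the conductor-like model of acetonitrile gives 36.7 kcal/mol; the gap, 1.4 kcal/mol, lies inside the margin; with nothing taken off the gap would be 1.0 kcal/mol: on this step the rule does worse than leaving the barrier as it is.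

How often such an estimate holds was counted on some computed cases of the class; for further cases it may hold less often.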